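Bonds to make in `C=C/[CH:3]=[N+:9](/C)[O-:5].O=[N+]([O-])/[CH:4]=[CH:2]/C(F)(F)F>>C=C[C@@H:3]1[N:9](C)[O:5][C@@H:4]([N+](=O)[O-])[C@@H:2]1C(F)(F)F`: C3-C2 and O5-C4. What gives way as drawn: C3-N9 drops to a single bond, and C2-C4 drops to a single bond. N9-O5 is drawn single on both sides, but the formal charges differ. On the left N9 has a formal plus charge and O5 a formal minus charge, and on the right both are neutral.

Now the atoms one by one. C3 starts as a carbon with one hydrogen, double-bonded to N9, and it carries the vinyl group, which stays untouched in the drawing. N9 carries a methyl group and O5. On the other partner, C4 carries the nitro group and C2 the trifluoromethyl group, with a double bond between them. Each of these two carbons gets one new partner: C2 goes to C3, and C4 goes to O5. Read around the new ring on the right: C3, N9, O5, C4, C2 and back to C3, five atoms, with N9-O5 as a ring bond. The nitro group ends up on the carbon next to O5, the trifluoromethyl group on the carbon next to C3, and the vinyl group on the carbon next to N9.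

As drawn, from left to right, this step is a 1,3-dipolar cycloaddition of a nitrone to an alkene. The path taken here is the endo one, with the nitro group as the reference group.

Note to self: energies are given in electronic energy at B3LYP-D3(BJ)/def2-SVP in the gas phase and a barrier is counted from the complex of the two partners, unless something else is named. For the bonds, by bond order is meant the Wiberg bond order in the IAO basis. The path has a single stage.

Take the distances from C3 to C2 and from O5 to C4: at 25% of the stretch of the path in which the bonds change, the electronic energy at B3LYP-D3(BJ)/def2-SVP in the gas phase is 9.6 kcal/mol above the complex of the two partners, with C3-C2 at 2.53 Å (bond order 0.13), O5-C4 at 2.26 Å (0.16).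

Where does the transition state lie? The transition state lies at 56% of the stretch of the path in which the bonds change. How high is it? In the calculation the climb comes out as a barrier of 15.2 kcal/mol above the complex of the two partners, in electronic energy at B3LYP-D3(BJ)/def2-SVP in the gas phase, right beside a barrier of 17.0 kcal/mol above the complex of the two partners, in electronic energy at ωB97M-V/def2-TZVP//B3LYP-D3(BJ)/def2-SVP in the gas phase. How far have the bond changes come there? Judged by how far the bond changes have come at the transition state, 42% on average (under 40% early, over 60% late), the transition state is central; the per cent of the stretch says where it lies on the way, which is another measure.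

Back to C3-C2 and O5-C4 once more: at 77% of the stretch of the path in which the bonds change, the electronic energy at B3LYP-D3(BJ)/def2-SVP in the gas phase is 8.1 kcal/mol above the complex of the two partners, with C3-C2 at 1.86 Å (bond order 0.73), O5-C4 at 1.74 Å (0.69).

The point at 77% of that stretch is not the path's end: its energy stands 23.3 kcal/mol above the minimum at the product end of the path. For the step as a whole the calculation gives a -15.2 kcal/mol reaction energy between the minima at the two ends of the path, in electronic energy at B3LYP-D3(BJ)/def2-SVP in the gas phase.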